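`CC(=O)[N-:5]/[N+:6](C)=[N:2]/C.CC[C:7]#[CH:1]>>CC[C:7]1=[CH:1][N:5](C(C)=O)[N:6](C)[N:2]1C`

`C/[N:2]=[N+:6](\C)[N-:5]C(=O)C(F)(F)F.CC[C:7]#[CH:1]>>CC[C:7]1=[CH:1][N:5](C(=O)C(F)(F)F)[N:6](C)[N:2]1C`

The two reactions drawn here belong to one class: read from left to right, each is a 1,3-dipolar cycloaddition of an azimine to an alkyne.

The alkyne is the same in the acetyl member and the trifluoroacetyl member: a chain of four carbon atoms with the triple bond C7-C1 at its end, an ethyl group on C7 and one hydrogen on C1. The three-nitrogen chain of the azimine is also common to both. N2 carries a methyl group and is joined by a double bond to N6; N6 carries the second methyl group and a formal positive charge; N5 is joined to N6 by a single bond and carries a formal negative charge. In each reaction two bonds form, N2-C7 and N5-C1, and no drawn bond breaks. N2-N6 drops to a single bond, and C7-C1 becomes a double bond. The one group that is changed sits on N5, an atom that gains a bond: it is the acetyl group in the acetyl member and the trifluoroacetyl group in the trifluoroacetyl member. Both groups are bound to N5 through their carbonyl carbon. They differ at the next carbon, which bears three hydrogen atoms in the acetyl member and three fluorine atoms in the trifluoroacetyl member. Each product is a neutral ring of five atoms, C7, C1, N5, N6 and N2, that keeps the ethyl group, both methyl groups and the group on N5.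

One set of geometries, from the gas phase, serves both media; electronic energy and the level B3LYP-D3(BJ)/def2-SVP apply to every barrier here; two barriers that lie 1.0 kcal/mol or less apart count as too close to call; both members' barriers are counted from the separated molecules. In the gas phase, the acetyl member has a barrier of 7.4 kcal/mol and the trifluoroacetyl member one of 7.2 kcal/mol: 0.2 kcal/mol apart, and so too close to call. In a conductor-like polarizable continuum model of acetonitrile the calculation gives 10.4 kcal/mol for the acetyl member and 12.6 kcal/mol for the trifluoroacetyl member: the two lie 2.2 kcal/mol apart, and the acetyl member has the lower barrier. Between the gas phase and the conductor-like model of acetonitrile the two barriers move by +3.0 kcal/mol (the acetyl member) and +5.4 kcal/mol (the trifluoroacetyl member): the gap (the trifluoroacetyl member's barrier less the acetyl member's) goes from -0.2 kcal/mol to +2.2 kcal/mol and so moves by 2.4 kcal/mol. With 354 pairs of 297 reactions of this class counted, the same change of medium moves a barrier by 3.7 kcal/mol in the median and a pair's gap by 1.1 kcal/mol, sizes without sign; eight of ten gaps move by 2.1 kcal/mol or less; where the gap is called in the gas phase, in 213 pairs, the order holds in the conductor-like model of acetonitrile in 173, turns in 2 and is too close to call in 38; this pair is one of those counted. When a further pair of the class is taken up, take the gap in the gas phase as the estimate of the gap in the conductor-like model of acetonitrile, usually to within 2.1 kcal/mol; a barrier by itself moves by 3.7 kcal/mol in the median, at least twice as far as a gap (1.1 kcal/mol); these numbers leave aside how near the continuum model comes to the truth. The gap of this pair moves by 2.4 kcal/mol, which lies beyond the 2.1 kcal/mol that covers eight cases of ten; the order of the two is too close to call in the gas phase and called in the conductor-like model of acetonitrile, with the acetyl member the lower.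

How often such an estimate holds was counted on some computed cases of the class; for further cases it may hold less often.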